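`COC(=O)c1cn[c:9]([N:5]=[N+:6]=[N-:8])[n:4]c1`

One bond has to be made, N4-N8, and none of the connections drawn in the reactant has to be broken. In the same step, C9-N5 gains double-bond character. With its reacting atoms labelled, the reaction is `COC(=O)c1cn[c:9]([N:5]=[N+:6]=[N-:8])[n:4]c1>>COC(=O)c1cn[c:9]2[n:5][n:6][n:8][n:4]2c1`. A single molecule is involved, and reactant and product are isomers.

The reactant is `COC(=O)c1cn[c:9]([N:5]=[N+:6]=[N-:8])[n:4]c1`. Its one ring has six members, four carbon atoms and two nitrogen atoms. Two groups stand on this ring, an azide group and a methyl ester group. The azide group is a chain of three nitrogen atoms attached to C9 through N5. N6 is the middle atom of the chain and carries a formal positive charge as drawn, while the terminal atom N8 carries a formal negative charge. C9 lies between two ring nitrogen atoms, N4 and an unlabelled one. N4 is therefore next to the carbon that bears the azide group, and its other neighbour is a ring carbon bearing a hydrogen. The ester group sits on the ring carbon opposite C9, and on either side a ring carbon bearing a hydrogen and then a ring nitrogen separate it from C9.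

Tracing the atoms from N8 through N6, N5 and C9 leads to N4, so joining the two ends closes a ring. The product is `COC(=O)c1cn[c:9]2[n:5][n:6][n:8][n:4]2c1`, a fused bicyclic molecule with no formal charges as drawn. Its new ring has five members, four nitrogen atoms and one carbon atom, and it is fused to the original six-membered ring. The two rings share C9 and N4. N4 now has three ring bonds, to C9, to its ring carbon and to N8. N8 remains bonded to N6, and N6 remains bonded to N5. The unlabelled ring nitrogen keeps its two neighbours. The methyl ester group stays intact on its original carbon, opposite C9 in the six-membered ring.

A card of this reaction's class is counted over 38 reactions that we have computed ourselves, each with a path that joins its two ends; each is, as drawn, an azide-tetrazole ring closure; all of them start from a 2-azidopyrimidine with a group at position 5. The level is ωB97M-V/def2-TZVP//B3LYP-D3(BJ)/def2-SVP in the gas phase, the energies are electronic, and a barrier counts from the minimum at the reactant end of the path. On the card the middle eight tenths of the barriers run from 23.9 kcal/mol to 24.5 kcal/mol, around a median of 24.2 kcal/mol. With each member left out in turn, the median of the others misses its barrier by 0.2 kcal/mol on the mean and comes within two kcal/mol for 100% of them. Left out in its turn, this reaction is given 24.2 kcal/mol. Computed for this reaction itself, the barrier is 24.1 kcal/mol. That lies inside the span of the card's middle eight tenths. At 0.1 kcal/mol too high, the estimate's miss is about as large as the card's mean error of 0.2 kcal/mol. At the saddle point, for N4-N8 eight of ten of the card's reactions have 1.93 Å to 1.94 Å, the card estimates 1.93 Å, and the calculation gives 1.94 Å. By how far its bonds have changed, this is an early transition state.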